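`C=C[N:4]=[N+:9]=[N-:6].CO[C:3](C)=[CH2:8]`

The ring in which the bonds change holds five atoms at the saddle point: N4, N9, N6, C3 and C8. They come from the two molecules of this step: `C=C[N:4]=[N+:9]=[N-:6].CO[C:3](C)=[CH2:8]>>C=C[N:4]1[N:9]=[N:6][C@@:3](C)(OC)[CH2:8]1`

The step drawn here, read from left to right, is a 1,3-dipolar cycloaddition of an azide to an alkene.

What do the structures say must change? N4 carries the vinyl group, N9 stands in the middle of the three nitrogens with a formal positive charge, and N6 is the end atom with a formal negative charge. C3 carries a methyl and a methoxy group, and C8 is the methylene end of the alkene. Two bonds form, N4-C8 and N6-C3, and they close the ring. C8-C3 drops to a single bond, and so does N4-N9. The product as drawn has no formal charges.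

The saddle point and the minima on both sides were optimised at B3LYP-D3(BJ)/def2-SVP. The other levels here are single points on those geometries. Three questions are open: how high is the barrier at each level, how far apart do the two sides of the step lie in energy, and how far does each single-point barrier stand from the barrier at the geometry's own level?

Start with the barrier. Here the level is B3LYP-D3(BJ)/def2-SVP in the gas phase, energies are told in electronic energy and a barrier is measured from the separated molecules, save where something else is named. The calculation finds a barrier that comes to 20.3 kcal/mol in electronic energy above the separated molecules at B3LYP-D3(BJ)/def2-SVP in the gas phase.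

What does the next level make of this saddle point? Here the step has a barrier that comes to 24.0 kcal/mol in electronic energy above the separated molecules at PBE0-D3(BJ)/def2-TZVP//B3LYP-D3(BJ)/def2-SVP in the gas phase.

And the remaining level? For the same saddle point it gives a barrier that comes to 26.4 kcal/mol in electronic energy above the separated molecules at ωB97X-D/6-311+G(d,p)//B3LYP-D3(BJ)/def2-SVP in the gas phase.

Now the two ends of the step. Taking the levels in the same order, the step starts with a -27.7 kcal/mol reaction energy in electronic energy between the separate, relaxed molecules of the two sides at B3LYP-D3(BJ)/def2-SVP in the gas phase. Next comes a -30.6 kcal/mol reaction energy in electronic energy between the separate, relaxed molecules of the two sides at PBE0-D3(BJ)/def2-TZVP//B3LYP-D3(BJ)/def2-SVP in the gas phase. The third entry is a -31.3 kcal/mol reaction energy in electronic energy between the separate, relaxed molecules of the two sides at ωB97X-D/6-311+G(d,p)//B3LYP-D3(BJ)/def2-SVP in the gas phase.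

That leaves the barriers at the single-point levels, each set beside the barrier at the geometry's own level. For the first of the two, set against B3LYP-D3(BJ)/def2-SVP, PBE0-D3(BJ)/def2-TZVP//B3LYP-D3(BJ)/def2-SVP raises the barrier, counted from the separated molecules, by 3.7 kcal/mol; both barriers are in electronic energy in the gas phase. For the second, set against B3LYP-D3(BJ)/def2-SVP, ωB97X-D/6-311+G(d,p)//B3LYP-D3(BJ)/def2-SVP raises the barrier, counted from the separated molecules, by 6.1 kcal/mol; both barriers are in electronic energy in the gas phase.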